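`COC(=O)[C:4]1=[C:5](c2cccc(C#N)c2)[C@H:3]2O[C@@H:6]1[CH:2]=[CH:7]2`

A methyl ester group sits on C4 and a meta-cyanophenyl group on C5, and these two carbons are bonded to the bridgehead carbons C6 and C3 respectively in the step `COC(=O)[C:4]1=[C:5](c2cccc(C#N)c2)[C@H:3]2O[C@@H:6]1[CH:2]=[CH:7]2>>COC(=O)[c:4]1[c:5](-c2cccc(C#N)c2)[cH:3]o[cH:6]1.[CH:7]#[CH:2]`. The step drawn here, read from left to right, is a retro-Diels-Alder loss of an alkyne from a 7-oxanorbornadiene to a furan. The reactant `COC(=O)[C:4]1=[C:5](c2cccc(C#N)c2)[C@@H:3]2[CH:7]=[CH:2][C@H:6]1O2` has a bicyclic skeleton with two bridgeheads, C3 and C6, each bearing one hydrogen. Three bridges link these bridgeheads: a single oxygen atom, the substituted two-carbon bridge C4-C5, drawn as a double bond, and the unsubstituted two-carbon bridge C2-C7, also drawn as a double bond, with one hydrogen on each of its carbons. The oxygen bridge and the C4-C5 bridge share a five-membered ring, the oxygen bridge and the C2-C7 bridge share a further five-membered ring, and the two carbon bridges share a six-membered ring. Two bonds break, C3-C7 and C6-C2, and each of them joins a bridgehead to the unsubstituted bridge. The step forms no bond between atoms that were unbonded, and both carbon-oxygen bonds stay in place. C3-C5 rises to a double bond, C4-C6 rises to a double bond, and C5-C4 drops to a single bond. C2-C7 becomes a triple bond, and this pair of carbons departs as acetylene, `C#C`, each carbon keeping its hydrogen. New in `COC(=O)[c:4]1[cH:6]o[cH:3][c:5]1-c1cccc(C#N)c1` is the furan ring of the oxygen, C3, C5, C4 and C6, where C3 and C6 each bear a hydrogen as their sole substituent, and the ester and aryl groups remain on C4 and C5. Gas phase, electronic energies, barriers from the reactant at its lowest located minimum; the geometries come from B3LYP-D3(BJ)/def2-SVP. +3.2 kcal/mol: by so much this step's barrier moves from M06-2X/def2-TZVP, 38.9 kcal/mol, to ωB97M-V/def2-TZVP, 42.1 kcal/mol. The 193 steps of its class computed alike show +3.8 kcal/mol in the median for that change, eight of ten between +3.3 kcal/mol and +4.4 kcal/mol: this step lies under the lower end of that span. In eight of ten or more of these steps the class's median, added to the barrier at M06-2X/def2-TZVP, gave the barrier at ωB97M-V/def2-TZVP to within 0.6 kcal/mol: on a next step of the class computed alike allow for that much. On this step itself 38.9 kcal/mol with the median added gives 42.7 kcal/mol, 0.6 kcal/mol from the 42.1 kcal/mol at ωB97M-V/def2-TZVP: within that allowance; that allowance is the span's longer side: a step can lie beyond the nearer end of the span and within the allowance; with nothing added the two barriers lie 3.2 kcal/mol apart; this step is itself among the 193 steps counted.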